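What sits at the reacting atoms? The step as drawn is `[CH:1]#[N+:8][S-:7].CC(C)N(C)[C:6]#[N:3]>>CC(C)N(C)[c:6]1[s:7][n:8][cH:1][n:3]1`.

As drawn, from left to right, this step is a 1,3-dipolar cycloaddition of a nitrile sulfide to a nitrile.

The nitrile sulfide is `[CH:1]#[N+:8][S-:7]`, a chain of three heavy atoms. C1 at one end carries one hydrogen and a triple bond to N8. N8 bears a formal positive charge, and S7 at the other end bears a formal negative charge.

And the other reactant? The nitrile is `CC(C)N(C)[C:6]#[N:3]`. C6 has a triple bond to N3 and a single bond to an amine nitrogen, which bears a methyl group and an isopropyl group. N3 carries no other substituent.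

What stands on the product side? It is `CC(C)N(C)c1ncns1`, a molecule with one five-membered ring and no formal charges.

Which bonds are new? Two bonds form. C1-N3 joins the carbon end of the nitrile sulfide to the nitrogen of the nitrile, and S7-C6 joins the sulfur end to the carbon of the nitrile, which closes the ring.

Which bonds are gone? No bond breaks as drawn. C1-N8 and N3-C6 are triple bonds in the reactants and ring bonds in the product.

The energies are electronic, in the gas phase; one set of geometries, optimised at B3LYP-D3(BJ)/def2-SVP, serves both levels; reaction energies are differences between the separate, relaxed molecules of the two sides. For this step the calculation gives a reaction energy of -57.0 kcal/mol at B3LYP/def2-SVP and of -63.0 kcal/mol at B3LYP-D3(BJ)/def2-SVP; the shift is -6.0 kcal/mol. Among the 61 steps counted for this class, shifts run from -7.8 kcal/mol to -5.9 kcal/mol in eight cases of ten, with a median of -7.0 kcal/mol; this step is among those counted and lies inside that span. With a further step of this class in hand, take 7.0 kcal/mol off its reaction energy at B3LYP/def2-SVP to estimate the one at B3LYP-D3(BJ)/def2-SVP, with a margin of 1.1 kcal/mol (how far that span reaches from its median); such a margin covers the move from one level to the other and says nothing of the error left at the second. Worked on this step, -57.0 kcal/mol less 7.0 kcal/mol makes -64.0 kcal/mol; the calculation at B3LYP-D3(BJ)/def2-SVP has -63.0 kcal/mol, 1.0 kcal/mol away, inside the margin.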